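What is the barrier of the step below, given that one saddle point can be quoted as several different numbers?

The step as drawn is `CC(C)/[CH:3]=[CH:2]\[CH2:9][N:5]=[N+:8]=[N-:4]>>CC(C)[C@H:3]([CH:2]=[CH2:9])[N:4]=[N+:8]=[N-:5]`. In the reactant the azide group sits on the methylene carbon C9, bound through N5. C9 is joined to the alkene carbon C2, and C2 is double-bonded to C3, which carries the isopropyl group. In the product the azide group sits on C3, bound through N4, the isopropyl group stays on C3, and C2 and C9 now make up a vinyl group. N4-C3 forms and N5-C9 breaks. C9-C2 rises to a double bond, and C2-C3 drops to a single bond. As drawn, from left to right, this step is a [3,3]-sigmatropic shift of an allylic azide (Winstein rearrangement).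

How high is the saddle point between the two ends? How does that number depend on the kind of energy quoted, and on the point from which it is counted?

To start, unless something else is named, barriers are counted from the reactant at its lowest located minimum and given in electronic energy, in the gas phase, at ωB97M-V/def2-TZVP//B3LYP-D3(BJ)/def2-SVP. In the calculation the saddle point stands at a 26.8 kcal/mol barrier at ωB97M-V/def2-TZVP//B3LYP-D3(BJ)/def2-SVP in the gas phase, in electronic energy, above the reactant at its lowest located minimum.

Next comes the zero-point correction, the first term beyond the bare electronic energy. With it, the step has a 25.5 kcal/mol barrier at ωB97M-V/def2-TZVP//B3LYP-D3(BJ)/def2-SVP in the gas phase, in electronic energy with zero-point energy, above the reactant at its lowest located minimum. The enthalpy of activation is the difference in enthalpy between the transition state and the reactant, the heat taken up on the way to the saddle point at constant pressure. For this kind of energy the calculation reports a 25.1 kcal/mol barrier at ωB97M-V/def2-TZVP//B3LYP-D3(BJ)/def2-SVP in the gas phase, in enthalpy, above the reactant at its lowest located minimum. Free energy in the harmonic treatment is the next kind. Here the step shows a 27.1 kcal/mol barrier at ωB97M-V/def2-TZVP//B3LYP-D3(BJ)/def2-SVP in the gas phase, in free energy (harmonic, 1 atm), above the reactant at its lowest located minimum. The treatment of low modes comes next, and it yields a 26.3 kcal/mol barrier at ωB97M-V/def2-TZVP//B3LYP-D3(BJ)/def2-SVP in the gas phase, in free energy (low modes after Grimme, 1 atm), above the reactant at its lowest located minimum. Last comes the standard state, where the harmonic treatment gives a 27.1 kcal/mol barrier at ωB97M-V/def2-TZVP//B3LYP-D3(BJ)/def2-SVP in the gas phase, in free energy (harmonic, 1 M), above the reactant at its lowest located minimum, and the treatment of low modes gives a 26.3 kcal/mol barrier at ωB97M-V/def2-TZVP//B3LYP-D3(BJ)/def2-SVP in the gas phase, in free energy (low modes after Grimme, 1 M), above the reactant at its lowest located minimum.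

From where is all this counted? A single molecule rearranges here, so the count starts from that molecule. That molecule has a lowest minimum, and the path has a minimum at its reactant end, a starting point of its own. From that second point the calculation counts a 26.7 kcal/mol barrier at ωB97M-V/def2-TZVP//B3LYP-D3(BJ)/def2-SVP in the gas phase, in electronic energy, above the minimum at the reactant end of the path.

Where does the step lead? The step has a reaction energy of 0.5 kcal/mol at ωB97M-V/def2-TZVP//B3LYP-D3(BJ)/def2-SVP in the gas phase, in electronic energy, between the minima at the two ends of the path. It shows a reaction energy of 1.4 kcal/mol at B3LYP-D3(BJ)/def2-SVP in the gas phase, in electronic energy, between the minima at the two ends of the path.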